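`[C-:7]#[O+:6].N/C=[C:9](\O)[NH:1]O`

In the alkene, C9 bears a hydroxyl group and N1, N1 bears one hydrogen and a hydroxyl group of its own, and the other alkene carbon bears one hydrogen and an amino group; the partner is carbon monoxide, with C7 triply bonded to O6: `[C-:7]#[O+:6].N/C=[C:9](\O)[NH:1]O>>N/C=[C:9](\O)[C:7](=[O:6])[NH:1]O`. This step is classed by the bonds that change in it: a carbon-carbon bond forms, a carbon-nitrogen bond forms, a carbon-nitrogen bond breaks and a carbon-oxygen triple bond becomes a double bond; the other members are steps that start from two molecules, taken from a public data set and computed anew, that share this pattern. Of a structure only the changing bonds, and which of them have an atom in common, decide on membership; 10 non-hydrogen atoms is the largest member's size.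

Carbon monoxide is drawn with a formal negative charge on C7 and a formal positive charge on O6. The alkene is an open-chain, neutral enol, and its reacting carbon C9 is the carbon that bears the enol hydroxyl group. In this step, the carbon of carbon monoxide enters the bond between C9 and N1. C7-C9 forms, N1-C7 forms, and N1-C9 breaks. C7-O6 drops to a double bond, and the product carries no formal charges. At the saddle point, C7, C9 and N1 form a three-membered ring, with O6 outside it. New in the product is a hydroxamic acid unit: C7 now bears O6 as its carbonyl oxygen, along with N1 and C9, and C9 bears C7 where it once bore N1.

Counted from the separated molecules: electronic energies, gas phase, geometries from B3LYP-D3(BJ)/def2-SVP throughout. This step's barrier is 57.3 kcal/mol at B3LYP-D3(BJ)/def2-SVP and 71.7 kcal/mol at ωB97M-V/def2-TZVP: it moves by +14.4 kcal/mol. The class's own record, 68 steps computed alike: a median move of +8.7 kcal/mol, eight of ten from +6.4 kcal/mol to +11.5 kcal/mol: this step lies over the upper end of that span. Take the barrier at B3LYP-D3(BJ)/def2-SVP of a next step computed alike and add the median of its class; the barrier at ωB97M-V/def2-TZVP should lie within 2.8 kcal/mol of that: in the class itself that held for eight of ten or more of the steps. With nothing added this step's barriers at B3LYP-D3(BJ)/def2-SVP and at ωB97M-V/def2-TZVP lie 14.4 kcal/mol apart; once the median is added the distance is 5.7 kcal/mol (the sum: 66.0 kcal/mol): outside the allowance. This step belongs to the 68 steps counted.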